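How close can someone get to this barrier and this transition state from the structures alone?

Start with what the forecaster could see: the structures and the bonds that change, and it could see no number of the calculation. The step as drawn is `[F:6][C:8][F:5].CC(C)(c1ccc(F)cc1)[C:3]#[CH:9]>>CC(C)(c1ccc(F)cc1)[C:3]1=[CH:9][C@:8]1([F:6])[F:5]`. As drawn, from left to right, this step is an addition of a singlet carbene to an alkyne (a cyclopropene forms). Partner A is `[F:6][C:8][F:5]`, which bears F5, F6 and C8, and partner B is `[CH:9]#[C:3]C(C)(C)c1ccc(F)cc1`, which bears C3 and C9. In the drawing, C3 carries a quaternary carbon with two methyl groups and a fluorophenyl ring, and C9 is the terminal carbon. Two bonds form, C8-C9 and C8-C3, and a three-membered ring closes through C8, C3 and C9.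

The forecaster reasoned that lone pairs on the two fluorine atoms would donate into the empty orbital of C8 and stabilise the carbene. It thought that this would raise the barrier, and it judged an alkyne a poorer partner than an alkene. The forecaster inferred a figure for the barrier from these two points. The forecaster pictured the vacant orbital of C8 engaging the triple bond and building positive character on one alkyne carbon. It reasoned that the tertiary alkyl group on C3 would stabilise such charge and would also block the approach. The forecaster concluded that C8 should lean toward C9, with C8-C9 the shorter distance and C8-C3 still long. The forecaster argued that a strongly downhill step should reach its transition state before much bonding is established; it concluded that the transition state would be early.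

Now to the calculation. Barriers are counted from the separated molecules; unless something else is named they are given in electronic energy, in the gas phase, at ωB97M-V/def2-TZVP//B3LYP-D3(BJ)/def2-SVP. The path has a single stage. The barrier in electronic energy above the separated molecules in the gas phase, always with the saddle point and the minima on both sides as optimised at B3LYP-D3(BJ)/def2-SVP, comes to 5.7 kcal/mol at B3LYP-D3(BJ)/def2-SVP, 8.9 kcal/mol at B3LYP/6-31G(d), 4.4 kcal/mol at B3LYP-D3(BJ)/6-31G(d), 7.5 kcal/mol at M06-2X/6-31G(d) and 12.2 kcal/mol at ωB97M-V/def2-TZVP. The blind forecast of 12.0 kcal/mol for the barrier in electronic energy above the separated molecules at ωB97M-V/def2-TZVP//B3LYP-D3(BJ)/def2-SVP in the gas phase was 0.2 kcal/mol too low, which counts as a hit. Over the whole step, the calculation arrives at a -50.9 kcal/mol reaction energy in electronic energy between the separate, relaxed molecules of the two sides at ωB97M-V/def2-TZVP//B3LYP-D3(BJ)/def2-SVP in the gas phase.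

Next, the geometry of the saddle point. The optimised structure has a C8-C9 distance of 2.49 Å at the transition state. The forecast of 2.10 Å for C8-C9 was 0.39 Å too short. The other carbon-carbon contact measures a C8-C3 distance of 1.96 Å. The forecast of 2.45 Å for C8-C3 was 0.49 Å too long. Set side by side, C8-C3 at the transition state, 1.96 Å, is shorter than C8-C9, 2.49 Å. The ring in the product has a C8-C9 distance of 1.45 Å at the product end of the path and a C8-C3 distance of 1.45 Å. Crossing the saddle point is a motion with a single imaginary frequency of 373i cm-1. Within that motion, C8-C9 makes up 23% of the stretching of the two forming bonds in the imaginary mode, and C8-C3 makes up 77% of the stretching of the two forming bonds in the imaginary mode.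

What does the climb cost each partner? The 0.7 kcal/mol of electronic energy to distort partner A, the 7.7 kcal/mol of electronic energy to distort partner B and the electronic interaction energy of -2.7 kcal/mol between them add up to the barrier of 5.7 kcal/mol in electronic energy above the separated molecules at B3LYP-D3(BJ)/def2-SVP in the gas phase. On the orbital side, the gap from the HOMO of partner A to the LUMO of partner B at B3LYP-D3(BJ)/def2-SVP, 7.7 eV, is larger than the gap from the HOMO of partner B to the LUMO of partner A at B3LYP-D3(BJ)/def2-SVP, 4.3 eV.

From here on, bond orders are Wiberg bond orders in the IAO basis and charges are IAO charges, at B3LYP-D3(BJ)/def2-SVP. Electrons move between the partners: partner A has taken up 0.12 e of charge at the transition state, and partner B has given up 0.12 e of charge at the transition state.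

How far have the new bonds come? The saddle point has a C8-C9 bond order of 0.35 at the transition state and a C8-C3 bond order of 0.40. Between the two alkyne carbons stands a C9-C3 bond order of 2.48. On average the two forming bonds stand at 36% of their change in bond order. The blind forecast that the transition state would be early holds: the saddle point is early.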